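A: Read `c1cncc(/[CH:5]=[CH:4]/[O:3][CH2:8][CH:2]=[CH2:1])c1` as drawn. C5 carries the pyridine ring, attached at a carbon next but one to the ring nitrogen. C5 is double-bonded to C4, and C4 is bonded to the ether oxygen O3. O3 holds the methylene C8, C8 is bonded to C2, and C2 is double-bonded to the terminal methylene C1.

B: And the other side of the arrow?

A: `c1cncc([C@@H:5]([CH2:1][CH:2]=[CH2:8])[CH:4]=[O:3])c1`. C5-C1 forms and O3-C8 breaks. C4-O3 rises to a double bond, which gives the aldehyde, and C8-C2 rises to a double bond as well. C5-C4 drops to a single bond. C2-C1 drops to a single bond. C5 ends up as a stereocentre bearing the pyridine ring, the aldehyde carbon, the allyl chain and one hydrogen.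

B: Six atoms, six bonds that change. What shape does the saddle point take?

A: In the optimised transition state the reacting atoms form a ring of six atoms, and its shape is a boat. That structure and the minima on both sides were located at B3LYP-D3(BJ)/def2-SVP; every other level is a single point on those geometries.

B: Then two things are open. How high is the barrier at the geometry's own level, and what does each of the other levels make of the same step? State your convention before any energy.

A: Here it is: what follows is electronic energy at B3LYP-D3(BJ)/def2-SVP in the gas phase wherever nothing else is named, with each barrier counted from the reactant at its lowest located minimum. For the barriers, with the saddle point and the minima on both sides kept as optimised at B3LYP-D3(BJ)/def2-SVP, the barrier in electronic energy above the reactant at its lowest located minimum in the gas phase comes to 30.3 kcal/mol at B3LYP-D3(BJ)/def2-SVP, 34.0 kcal/mol at PBE0-D3(BJ)/def2-SVP, 36.5 kcal/mol at ωB97M-V/def2-TZVP, 34.8 kcal/mol at ωB97X-D/6-311+G(d,p), 37.8 kcal/mol at ωB97X-D/def2-SVP and 36.2 kcal/mol at ωB97X-D/def2-TZVP.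

B: What lies on the product side at the geometry's own level?

A: The step comes out with a reaction energy of -12.8 kcal/mol in electronic energy between the separate, relaxed molecules of the two sides at B3LYP-D3(BJ)/def2-SVP in the gas phase.

B: Now the differences against that level, one at a time, in the order of your list.

A: To begin, in electronic energy in the gas phase, the change from B3LYP-D3(BJ)/def2-SVP to PBE0-D3(BJ)/def2-SVP//B3LYP-D3(BJ)/def2-SVP raises the barrier, counted from the reactant at its lowest located minimum, by 3.7 kcal/mol.

B: Next level.

A: There, in electronic energy in the gas phase, the change from B3LYP-D3(BJ)/def2-SVP to ωB97M-V/def2-TZVP//B3LYP-D3(BJ)/def2-SVP raises the barrier, counted from the reactant at its lowest located minimum, by 6.2 kcal/mol.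

B: That leaves one functional name with three basis sets.

A: For the one with diffuse functions, in electronic energy in the gas phase, the change from B3LYP-D3(BJ)/def2-SVP to ωB97X-D/6-311+G(d,p)//B3LYP-D3(BJ)/def2-SVP raises the barrier, counted from the reactant at its lowest located minimum, by 4.5 kcal/mol. On the basis set shared with the geometry, in electronic energy in the gas phase, the change from B3LYP-D3(BJ)/def2-SVP to ωB97X-D/def2-SVP//B3LYP-D3(BJ)/def2-SVP raises the barrier, counted from the reactant at its lowest located minimum, by 7.6 kcal/mol.

B: And the remaining one?

A: Finally, in electronic energy in the gas phase, the change from B3LYP-D3(BJ)/def2-SVP to ωB97X-D/def2-TZVP//B3LYP-D3(BJ)/def2-SVP raises the barrier, counted from the reactant at its lowest located minimum, by 5.9 kcal/mol.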